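`COC(=O)Oc1cc[c:3]([O:6][C:2](SC)=[S:7])cc1`

Three neighbours surround the thiocarbonyl carbon C2 of the reactant `COC(=O)Oc1cc[c:3]([O:6][C:2](SC)=[S:7])cc1`: O6, the sulfur of a methylsulfanyl group, and S7, which is doubly bonded to C2. O6 links C2 to the benzene ring, where it stands on the ring carbon C3. The ring position para to C3 bears a methoxycarbonyloxy group, a methyl carbonate attached through oxygen. The product of the step is `COC(=O)Oc1cc[c:3]([S:7][C:2](SC)=[O:6])cc1`. As drawn, from left to right, this step is a 1,3 shift of an aryl group from oxygen to sulfur in O-aryl thiono compounds. C3 is an aromatic carbon flanked by two ortho ring carbons, each bearing hydrogen, and O6 is its one substituent in the reactant. O6 is bonded to two atoms, C3 and C2. S7 is a terminal atom, bonded to C2 alone and bearing no hydrogen. The atoms that take part form an open chain running from C3 through O6 and C2 to S7. C3-S7 forms between the two ends of this chain, and C3-O6 breaks. In the same step, O6-C2 rises to a double bond and C2-S7 drops to a single bond. C3 now bears sulfur in place of oxygen, and C2 is a carbonyl carbon with two sulfur neighbours, S7 and the sulfur of the methylsulfanyl group. Gas phase, electronic energies, barriers from the reactant at its lowest located minimum; the geometries come from B3LYP-D3(BJ)/def2-SVP. From B3LYP-D3(BJ)/def2-SVP to B3LYP-D3(BJ)/def2-TZVP this step's barrier goes from 40.9 kcal/mol to 38.5 kcal/mol: by -2.4 kcal/mol. In its class 253 steps are computed alike, median move -2.3 kcal/mol; eight of ten are found in the span from -2.5 kcal/mol to -1.9 kcal/mol: this step lies inside that span. What carries over to a next step computed alike is the barrier at B3LYP-D3(BJ)/def2-SVP plus the class's median, with an allowance of 0.4 kcal/mol, as an estimate of the barrier at B3LYP-D3(BJ)/def2-TZVP: eight of ten or more of the counted steps lay inside. For this step the sum of 40.9 kcal/mol and the median is 38.6 kcal/mol; the barrier at B3LYP-D3(BJ)/def2-TZVP is 38.5 kcal/mol, 0.1 kcal/mol away, within the allowance; without the median the distance is 2.4 kcal/mol. This step is one of the 253 steps counted.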